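`CC[N+:7](=[CH2:5])[O-:1].FC(F)[C:9]1=[CH:3]CCC1`

Two new bonds have to be made, C5-C9 and O1-C3, in `CC[N+:7](=[CH2:5])[O-:1].FC(F)[C:9]1=[CH:3]CCC1>>CC[N:7]1[CH2:5][C@@:9]2(C(F)F)CCC[C@H:3]2[O:1]1`. Read the drawing before trusting anything else. On the left, C5 is the methylene end of the nitrone `[CH2:5]=[N+:7]([O-:1])CC`: it is doubly bonded to N7, which carries the ethyl group and a formal positive charge, and N7 holds O1, which carries a formal negative charge. Next to it, `FC(F)[C:9]1=[CH:3]CCC1` is a five-membered carbon ring with one double bond, between C9 and C3; C9 bears the difluoromethyl group and C3 bears a hydrogen. C5-N7 drops to a single bond, and C9-C3 drops to a single bond. N7-O1 is drawn single on both sides, and the formal charges are gone in the product. No hydrogen moves, and C9 ends with four carbon neighbours. Five atoms, N7, C5, C9, C3 and O1, make up a new ring in `CC[N:7]1[CH2:5][C@@:9]2(C(F)F)CCC[C@H:3]2[O:1]1`, and that ring shares C9-C3 with the old carbon ring.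

As drawn, from left to right, this step is a 1,3-dipolar cycloaddition of a nitrone to an alkene. The group on the reacting carbon of the ring sits under the dipole's middle atom, and the ring that holds the reacting double bond points away from that atom.

Now for numbers, on stated terms: what follows is electronic energy at B3LYP-D3(BJ)/def2-SVP in the gas phase, with each barrier counted from the complex of the two partners, wherever nothing else is named. Bond orders are Wiberg bond orders in the IAO basis.

Take C5 and C9, then O1 and C3: how far apart do they stand on the climb, and at what energy? 25% into the stretch of the path in which the bonds change, the electronic energy at B3LYP-D3(BJ)/def2-SVP in the gas phase stands at 7.2 kcal/mol above the complex of the two partners; C5-C9 is 2.54 Å long (bond order 0.12), O1-C3 is 2.33 Å long (0.13). Where, in that stretch, does the transition state lie? 51% of the stretch of the path in which the bonds change lies before the transition state. And how long are C5-C9 and O1-C3 at that saddle point, with what bond orders? 51% into the stretch of the path in which the bonds change, the electronic energy at B3LYP-D3(BJ)/def2-SVP in the gas phase stands at 11.7 kcal/mol above the complex of the two partners; C5-C9 is 2.20 Å long (bond order 0.37), O1-C3 is 2.08 Å long (0.36).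

How high does the climb go? The saddle point carries a barrier that comes to 11.7 kcal/mol above the complex of the two partners, in electronic energy at B3LYP-D3(BJ)/def2-SVP in the gas phase. Beside it stands a barrier that comes to 14.9 kcal/mol above the complex of the two partners, in electronic energy at ωB97M-V/def2-TZVP//B3LYP-D3(BJ)/def2-SVP in the gas phase.

Is a saddle point like that early or late? At the transition state the two forming bonds stand, on average, at 38% of their change in bond order; under 40% counts as early and over 60% as late, so it is early; the per cent of the stretch measures something else, the place on the way. The path runs in one stage.

C5 and C9, O1 and C3 once again: what distances and bond orders do they show towards the far side of the stretch? 98% into the stretch of the path in which the bonds change, the electronic energy at B3LYP-D3(BJ)/def2-SVP in the gas phase stands at 17.4 kcal/mol below the complex of the two partners; C5-C9 is 1.63 Å long (bond order 0.91), O1-C3 is 1.57 Å long (0.86). From the point at 98% of that stretch the energy has 7.2 kcal/mol yet to fall to the minimum at the product end of the path. The calculation gives a reaction energy of -24.6 kcal/mol between the minima at the two ends of the path, in electronic energy at B3LYP-D3(BJ)/def2-SVP in the gas phase.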